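`CO[C:1]1=[CH:10]CCCC1.C[C:4](=[O:6])[O:9][OH:2]`

C1 carries a methoxy group and stands in a six-membered ring, and its double-bond partner C10 bears one hydrogen. The peracid has O2 at its end, with H2 on it. O2 is joined to O9, and O9 is joined to C4, which holds the carbonyl oxygen O6 and a methyl group. The step as drawn is `CO[C:1]1=[CH:10]CCCC1.C[C:4](=[O:6])[O:9][OH:2]>>CO[C@:1]12CCCC[C@H:10]1[O:2]2.C[C:4]([OH:6])=[O:9]`.

The step drawn here, read from left to right, is an epoxidation of an alkene by a peracid (the Prilezhaev reaction).

Which bonds change? C1-O2, C10-O2 and H2-O6 form, while O2-H2 and O2-O9 break. C1-C10 drops to a single bond, C4-O6 drops to a single bond, and O9-C4 rises to a double bond.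

What would a forecaster make of these structures? The forecaster reasoned that the lone pair of the methoxy oxygen would raise the filled pi orbital of the alkene. It expected a barrier below that of a plain ring alkene. The forecaster thought that the weak oxygen-oxygen bond would give way to two strong carbon-oxygen bonds. It judged that the methoxy group would shift the reaction energy to the more exothermic side.

How high does the barrier stand? Here the level is ωB97M-V/def2-TZVP//B3LYP-D3(BJ)/def2-SVP in the gas phase, energies are told in electronic energy and a barrier is measured from the separated molecules, save where something else is named. The step has a 16.0 kcal/mol barrier above the separated molecules, in electronic energy at ωB97M-V/def2-TZVP//B3LYP-D3(BJ)/def2-SVP in the gas phase. The blind forecast of 11.0 kcal/mol for the barrier in electronic energy above the separated molecules at ωB97M-V/def2-TZVP//B3LYP-D3(BJ)/def2-SVP in the gas phase came out 5.0 kcal/mol too low.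

What happens to that figure as the kind of energy changes? Vibrations enter with a 16.1 kcal/mol barrier above the separated molecules, in electronic energy with zero-point energy at ωB97M-V/def2-TZVP//B3LYP-D3(BJ)/def2-SVP in the gas phase. The enthalpy of activation is the difference in enthalpy between the transition state and the starting point of the count. For this quantity the step shows a 16.1 kcal/mol barrier above the separated molecules, in enthalpy at ωB97M-V/def2-TZVP//B3LYP-D3(BJ)/def2-SVP in the gas phase. Then comes a 27.7 kcal/mol barrier above the separated molecules, in free energy (harmonic, 1 atm) at ωB97M-V/def2-TZVP//B3LYP-D3(BJ)/def2-SVP in the gas phase. The treatment of the low modes gives a 28.9 kcal/mol barrier above the separated molecules, in free energy (low modes after Grimme, 1 atm) at ωB97M-V/def2-TZVP//B3LYP-D3(BJ)/def2-SVP in the gas phase. A change of standard state brings a 25.8 kcal/mol barrier above the separated molecules, in free energy (harmonic, 1 M) at ωB97M-V/def2-TZVP//B3LYP-D3(BJ)/def2-SVP in the gas phase, and for the low modes a 27.0 kcal/mol barrier above the separated molecules, in free energy (low modes after Grimme, 1 M) at ωB97M-V/def2-TZVP//B3LYP-D3(BJ)/def2-SVP in the gas phase.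

From where is the climb counted? The two partners also form a complex at the reactant end of the path, and this minimum is a starting point of its own. Taken as the zero, it yields a 22.1 kcal/mol barrier above the complex of the two partners, in electronic energy at ωB97M-V/def2-TZVP//B3LYP-D3(BJ)/def2-SVP in the gas phase. The same zero carries a 23.2 kcal/mol barrier above the complex of the two partners, in free energy (harmonic, 1 atm) at ωB97M-V/def2-TZVP//B3LYP-D3(BJ)/def2-SVP in the gas phase. With the low modes treated apart, the step shows a 22.4 kcal/mol barrier above the complex of the two partners, in free energy (low modes after Grimme, 1 atm) at ωB97M-V/def2-TZVP//B3LYP-D3(BJ)/def2-SVP in the gas phase.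

How far apart do the two zeros lie with the method of the geometries? Counted from the complex of the two partners the barrier in electronic energy at B3LYP-D3(BJ)/def2-SVP in the gas phase is 9.3 kcal/mol higher than counted from the separated molecules. One caution: in a basis of this size each partner borrows the other's basis functions once the two are close, which lowers the complex and the transition state by a few kcal/mol against the separated molecules (basis-set superposition).

Where does the step lead? Its path closes with a reaction energy that comes to -56.0 kcal/mol between the minima at the two ends of the path, in electronic energy at ωB97M-V/def2-TZVP//B3LYP-D3(BJ)/def2-SVP in the gas phase. The geometry method gives a reaction energy that comes to -54.9 kcal/mol between the minima at the two ends of the path, in electronic energy at B3LYP-D3(BJ)/def2-SVP in the gas phase. The step also has a reaction energy that comes to -52.5 kcal/mol between the separate, relaxed molecules of the two sides, in electronic energy at ωB97M-V/def2-TZVP//B3LYP-D3(BJ)/def2-SVP in the gas phase. The blind forecast of -56.0 kcal/mol for the reaction energy in electronic energy between the separate, relaxed molecules of the two sides at ωB97M-V/def2-TZVP//B3LYP-D3(BJ)/def2-SVP in the gas phase came out 3.5 kcal/mol too low.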